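Question: for the rearrangement `[H]/N=[C:6](C)/[N+:9]([O-:5])=[N:8]/C>>[H]/N=[C:6](\C)[N:8](C)[N:9]=[O:5]`, what barrier does each level of theory give when all of them use the same set of optimised structures?

Answer. Begin with the reactant `[H]/N=[C:6](C)/[N+:9]([O-:5])=[N:8]/C` as drawn. C6 is an imine carbon: it carries a methyl group, a double bond to a nitrogen that bears one hydrogen, and a single bond to N9. N9 has a formal positive charge, holds the negatively charged O5 and is doubly bonded to N8, which carries a methyl group of its own. In the product `[H]/N=[C:6](\C)[N:8](C)[N:9]=[O:5]` the imine carbon sits on the other nitrogen of the pair. N8-C6 forms and C6-N9 breaks, so the carbon group moves from one nitrogen to its neighbour. N9 keeps O5, and N9-O5 rises to a double bond, while the formal charges of the reactant are gone and N8 is left with single bonds to C6, to its methyl group and to N9.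

The saddle point and the minima on both sides were optimised at B3LYP-D3(BJ)/def2-SVP; each other level is a single point on those structures. Two things are open. How high is the barrier of this shift at the geometry's own level? What do the other two levels give for it?

One convention comes before the energies: unless something else is named, an energy here is an electronic energy at B3LYP-D3(BJ)/def2-SVP in the gas phase, and a barrier is counted from the minimum at the reactant end of the path. For this migration, the barrier in electronic energy above the minimum at the reactant end of the path in the gas phase, always with the saddle point and the minima on both sides as optimised at B3LYP-D3(BJ)/def2-SVP, comes to 42.5 kcal/mol at B3LYP-D3(BJ)/def2-SVP, 42.3 kcal/mol at B3LYP/def2-SVP and 41.6 kcal/mol at ωB97M-V/def2-TZVP.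

The reaction energies form a separate matter. The geometry's own level yields a reaction energy in electronic energy between the minima at the two ends of the path at B3LYP-D3(BJ)/def2-SVP in the gas phase that comes to -17.5 kcal/mol. Leaving the dispersion term out yields a reaction energy in electronic energy between the minima at the two ends of the path at B3LYP/def2-SVP//B3LYP-D3(BJ)/def2-SVP in the gas phase that comes to -16.9 kcal/mol. The third level yields a reaction energy in electronic energy between the minima at the two ends of the path at ωB97M-V/def2-TZVP//B3LYP-D3(BJ)/def2-SVP in the gas phase that comes to -18.2 kcal/mol.

Now the shifts of the barrier against the geometry's own level, in the same order. As for the dispersion term, at B3LYP-D3(BJ)/def2-SVP, in electronic energy, the D3(BJ) dispersion term moves the barrier, counted from the minimum at the reactant end of the path, by 0.1 kcal/mol, which counts as about the same. As for the third level, set against B3LYP-D3(BJ)/def2-SVP, ωB97M-V/def2-TZVP//B3LYP-D3(BJ)/def2-SVP moves the barrier, counted from the minimum at the reactant end of the path, by 0.8 kcal/mol, which counts as about the same, both in electronic energy in the gas phase.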